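The difluoromethyl member: `FC(F)[C:8]#[N+:2][S-:7].CCS(=O)(=O)[C:6]#[N:9]>>CCS(=O)(=O)[c:6]1[s:7][n:2][c:8](C(F)F)[n:9]1`. The trifluoromethyl member: `FC(F)(F)[C:8]#[N+:2][S-:7].CCS(=O)(=O)[C:6]#[N:9]>>CCS(=O)(=O)[c:6]1[s:7][n:2][c:8](C(F)(F)F)[n:9]1`. The pair shown is made of two reactions of a single class: each time, from left to right as drawn, a 1,3-dipolar cycloaddition of a nitrile sulfide to a cyano group.

Both members take the same cyano compound on the left-hand side, with an ethylsulfonyl group on C6 and the nitrogen N9 at the end of the cyano group. Beside it stands in each case a nitrile sulfide, an open chain of C8, N2 and S7, with a positive formal charge on N2 and a negative one on S7. The right-hand side of each reaction is one molecule, a five-membered ring of C6, S7, N2, C8 and N9, and it carries no formal charges. Two bonds are new there: C8-N9 joins the carbon end of the nitrile sulfide to the nitrogen of the cyano group, and S7-C6 joins its sulfur to the cyano carbon. C8-N2 and N9-C6, each drawn as a triple bond on the left-hand side, are ring bonds on the right-hand side. The one group that is changed stands on C8: the difluoromethyl member has a difluoromethyl group there, the trifluoromethyl member a trifluoromethyl group. The carbon of this group is bonded directly to C8, an atom whose bonds change, on both sides: on the left-hand side C8 is the end of the nitrile sulfide, on the right-hand side the ring atom between N2 and N9.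

One definition serves both members: right-hand side less left-hand side, taken between the separate, relaxed molecules of the two sides; the same structures, optimised at B3LYP-D3(BJ)/def2-SVP, are used for both kinds of energy, and the harmonic frequencies come from that level; lower means further towards the negative; at 1.0 kcal/mol or less apart, two reaction energies are too close to call; the level B3LYP-D3(BJ)/def2-SVP and the gas phase are common to the four reaction energies; in the free energies the temperature is 298.15 K and each molecule is an ideal gas at 1 atm; a product that is one molecule has less free motion than the two reactants had, and only the free energy counts that loss of entropy. In electronic energy the difluoromethyl member shows a reaction energy of -66.5 kcal/mol, the trifluoromethyl member one of -67.5 kcal/mol; the two differ by 1.0 kcal/mol: too close to call. In free energy the reaction energy of the difluoromethyl member is -48.8 kcal/mol and that of the trifluoromethyl member -50.2 kcal/mol: the trifluoromethyl member is lower in reaction energy by 1.4 kcal/mol. The difference, the trifluoromethyl member's reaction energy less the difluoromethyl member's, is itself a reaction energy: that of a formal exchange, the trifluoromethyl member's reaction run forwards and the difluoromethyl member's run backwards. The step from electronic energy to free energy changes the reaction energy of the difluoromethyl member by +17.7 kcal/mol and that of the trifluoromethyl member by +17.3 kcal/mol: the difference goes from -1.0 kcal/mol to -1.4 kcal/mol, a change of 0.4 kcal/mol. Within the class (40 counted pairs from 30 reactions), this change of the kind of energy shifts a reaction energy by 16.8 kcal/mol and the difference within a pair by 0.5 kcal/mol, median sizes; in eight pairs out of ten the difference changes by at most 0.7 kcal/mol; a lower member can be named in electronic energy in 32 pairs: in free energy the same member is lower in 29, the other in none, and the call is too close in 3; this pair was itself counted for the class. Given a further pair from this class, carry the difference in electronic energy over unchanged; eight times out of ten the difference in free energy lies within 0.7 kcal/mol of that; the ranking is kept in 29 of 32 ranked pairs; one reaction energy alone shifts by 16.8 kcal/mol in the median, at least double the 0.5 kcal/mol of a difference; the accuracy of the harmonic treatment is not what these counts test. In this pair the difference changes by 0.4 kcal/mol, within the rule's 0.7 kcal/mol; no ranking can be given in electronic energy; in free energy the trifluoromethyl member is the lower.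

How often such an estimate holds was counted on some computed cases of the class; for further cases it may hold less often.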